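`C[C:5]([CH:2]=[CH2:4])=[CH2:8].C1CC1[CH:7]=[O:9]>>C[C:5]1=[CH:2][CH2:4][C@@H:7](C2CC2)[O:9][CH2:8]1`

`F[C:5]([CH:2]=[CH2:4])=[CH2:8].C1CC1[CH:7]=[O:9]>>F[C:5]1=[CH:2][CH2:4][C@H:7](C2CC2)[O:9][CH2:8]1`

The pair shown is made of two reactions of a single class: from left to right as drawn, a hetero-Diels-Alder reaction of a diene with a heterodienophile each time.

One swap separates the two drawings: the methyl group on C5 in the methyl member is a fluoro group on C5 in the fluoro member. Two molecules stand on the left-hand side of each reaction. One is the diene, with C4 double-bonded to C2, C2 singly bonded to C5, and C5 double-bonded to C8; the other is cyclopropanecarbaldehyde, whose C7 carries the cyclopropyl ring and is double-bonded to O9. One molecule stands on the right-hand side, a six-membered ring running C5, C2, C4, C7, O9, C8. Two bonds form, the same two in both members: C4-C7 and C8-O9. C4-C2 drops to a single bond, C5-C8 drops to a single bond, and C7-O9 drops to a single bond. C2-C5 rises to a double bond. On each side the changed group sits on C5, one of the atoms whose bonds change. C5 is next to C8, an end of the new C8-O9 bond, and C2 stands between C5 and C4, the diene end of the new C4-C7 bond.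

The four reaction energies are electronic energies, computed for the gas phase; lower means further towards the negative; at 1.0 kcal/mol or less apart, two reaction energies are too close to call; structures are not part of the comparison: reactants and products are those optimised at B3LYP-D3(BJ)/def2-SVP for both levels; either member's reaction energy is a difference between the separate, relaxed molecules of the two sides: right-hand side less left-hand side.

At M06-2X/def2-TZVP the reaction energy of the methyl member is -24.6 kcal/mol and that of the fluoro member -23.1 kcal/mol; the difference comes to 1.5 kcal/mol, and the lower value belongs to the methyl member.

The reaction energies at ωB97M-V/def2-TZVP are -24.7 kcal/mol (the methyl member) and -23.0 kcal/mol (the fluoro member): a difference of 1.7 kcal/mol, and the methyl member lies lower.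

The fluoro member's reaction energy less the methyl member's equals the energy of an exchange on paper, in which the fluoro member's reaction runs forwards and the methyl member's backwards.

Between M06-2X/def2-TZVP and ωB97M-V/def2-TZVP the shifts in reaction energy are -0.1 kcal/mol for the methyl member, +0.1 kcal/mol for the fluoro member; the difference was +1.5 kcal/mol and becomes +1.7 kcal/mol: a change of 0.2 kcal/mol.

The count for this class covers 527 pairs built from 530 reactions: one reaction energy shifts by 0.7 kcal/mol and a pair's difference by 0.2 kcal/mol (median sizes); in eight pairs out of ten the difference changes by 0.5 kcal/mol at most; of 373 pairs with a lower member at M06-2X/def2-TZVP, that member is still the lower at ωB97M-V/def2-TZVP in 354, the other one in none, and the call is too close in 19; this pair is part of that count.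

In the case of one more pair from this class, estimate the difference at ωB97M-V/def2-TZVP by the one at M06-2X/def2-TZVP; eight times out of ten the two lie within 0.5 kcal/mol; of the 373 ranked pairs the ranking survives in 354; single reaction energies are shifted at least twice as much, 0.7 kcal/mol against 0.2 kcal/mol in the median; whether either level is right in itself, these counts do not say.

This pair's own difference changes by 0.2 kcal/mol between the two settings, within the rule's 0.5 kcal/mol; and the methyl member keeps the lower reaction energy from M06-2X/def2-TZVP to ωB97M-V/def2-TZVP.

How often such an estimate holds was counted on some computed cases of the class; for further cases it may hold less often.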